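Let us stand at the reactant end of the path, where every bond is as drawn on the left of the board, and write the whole step out: `CC[C:9](/[CH:2]=[N:5]/c1cccc(C#N)c1)=[N+:8]=[N-:3]>>CC[c:9]1[cH:2][n:5](-c2cccc(C#N)c2)[n:3][n:8]1`. The step drawn here, read from left to right, is a ring closure of an alpha-diazoimine to a 1,2,3-triazole.

Now we read the left side slowly. The ethyl group is bonded to C9, and C9 has two further neighbours: the diazo nitrogen N8 and the imine carbon C2. N8 carries a formal positive charge and is joined in turn to N3, the terminal nitrogen, which carries a formal negative charge. C2 has one hydrogen and a double bond to N5, and N5 carries the aryl ring with its cyano group in the meta position. So the atoms run as a chain, N3, N8, C9, C2, N5, and the two ends of that chain are the atoms that meet.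

On the right of the board, the molecule has a five-membered ring. The one bond drawn as new is N5-N3, and it closes the ring. The aryl ring stays bonded to N5, and the ethyl group stays on C9. With the ring written in alternating bonds, C2-C9 rises to a double bond, and N5-C2 and C9-N8 each drop to a single bond.

Energies come next, and we fix their convention now: what follows is electronic energy at B3LYP-D3(BJ)/def2-SVP in the gas phase, with each barrier counted from the minimum at the reactant end of the path, wherever nothing else is named. For the bonds we fix the terms as well: the bond orders are of Wiberg's kind, in the IAO basis and the charges are IAO charges. Along the path the bonds change in one stage.

The two atoms to watch are N5 and N3, the ends of our chain. Once 2% of the stretch of the path in which the bonds change lies behind, the electronic energy at B3LYP-D3(BJ)/def2-SVP in the gas phase has come to 5.8 kcal/mol above the minimum at the reactant end of the path; N5-N3 measures 2.61 Å (bond order 0.14).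

Where does the transition state lie? The transition state comes at 30% of the stretch of the path in which the bonds change.

How far has the bond change come there? Judged by how far the bond change has come at the transition state, 21% (under 40% early, over 60% late), the transition state is early; the per cent of the stretch says where it lies on the way, which is another measure.

At that point we go back to N5-N3. Once 30% of the stretch of the path in which the bonds change lies behind, the electronic energy at B3LYP-D3(BJ)/def2-SVP in the gas phase has come to 7.3 kcal/mol above the minimum at the reactant end of the path; N5-N3 measures 2.27 Å (bond order 0.31). The point at 30% of that stretch is not the path's end: its energy stands 26.2 kcal/mol above the minimum at the product end of the path. The calculation puts the step as a whole at a -18.9 kcal/mol reaction energy between the minima at the two ends of the path, in electronic energy at B3LYP-D3(BJ)/def2-SVP in the gas phase.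

How high is the climb from the reactant end to the transition state? The calculation gives a 7.3 kcal/mol barrier above the minimum at the reactant end of the path, in electronic energy at B3LYP-D3(BJ)/def2-SVP in the gas phase, and right beside it stands a 9.4 kcal/mol barrier above the minimum at the reactant end of the path, in electronic energy at ωB97M-V/def2-TZVP//B3LYP-D3(BJ)/def2-SVP in the gas phase.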